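In `COc1cccc([C:8](=O)[O:9]/[CH:1]=[CH:3]\[CH:5]=[N:4]\C)c1>>COc1cccc([C:8](=O)[N:4](C)/[CH:5]=[CH:3]\[CH:1]=[O:9])c1`, which bonds have to be made and broken, and how high is the barrier to doing so?

Start with the two bonds drawn as new and lost: N4-C8 forms and O9-C8 breaks. Everything else in the step is a change of bond order along the chain that links O9 to N4.

Take the reactant as drawn. C8 is a carbonyl carbon, bonded to its carbonyl oxygen, to the aromatic ring and to O9. That end of the molecule is an ester of a benzoic acid with a methoxy group meta to the carbonyl. O9 is bonded to C1, and C1 carries a double bond to C3. C3 is bonded to C5, and C5 carries a double bond to N4, which bears a methyl group. The other end of the chain is therefore an imine, and O9 and C5 are drawn cis across the C3-C1 double bond.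

Now read the product. C8 keeps its carbonyl oxygen and its aromatic ring, and its third neighbour is N4. The ester has become an amide. N4 has three neighbours: C8, C5 and the methyl carbon. Walking along the chain from N4, N4-C5 drops to a single bond, C5-C3 rises to a double bond, C3-C1 drops to a single bond, and C1-O9 rises to a double bond. O9 is now the oxygen of an aldehyde. Each double bond of the chain has shifted one place toward O9. No atom is gained or lost: reactant and product are neutral isomers, and the aromatic ring and its methoxy group stand outside the list of changes.

The drawn structures leave open how high the barrier to this transfer stands. Energies are electronic, at B3LYP-D3(BJ)/def2-SVP; the barrier is counted from the minimum at the reactant end of the path; each number in a solvent rests on single points at the gas-phase geometries and is set against the gas phase; 0.5 kcal/mol or less counts as about the same. For the transfer of the acyl group from O9 to N4, the calculation finds a barrier of 8.2 kcal/mol in the gas phase. For acetonitrile, the conductor-like model lowers the barrier by 2.4 kcal/mol; SMD lowers it by 2.2 kcal/mol. For toluene, the conductor-like model lowers the barrier by 1.3 kcal/mol; SMD lowers it by 1.1 kcal/mol. Acetonitrile leaves the barrier 1.1 kcal/mol below where toluene leaves it, both in the conductor-like model. By charge is meant the IAO charge. The labelled atoms are the carbonyl carbon C8, the oxygen O9, the chain carbons C1, C3 and C5, and the nitrogen N4; at them N4-C8 forms, O9-C8 breaks, C5-C3 and C1-O9 rise to double bonds, and N4-C5 and C3-C1 drop to single bonds. At the transition state the labelled atoms bear about as much charge, signs aside, as at the reactant end of the path. In every 100 steps computed alike whose labelled atoms bear about as much charge, signs aside, at the transition state, acetonitrile in the conductor-like model lowers the barrier in 46, raises it in 18 and leaves it about the same in 36: this step belongs to the 46 with the lower barrier; in SMD acetonitrile lowers this step's barrier.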